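`FC(F)(F)[C:3]1=[C:5](c2ncco2)[CH2:1][N:6]=[N:9][CH2:8]1`

Let us begin with what sits where. A trifluoromethyl group is on C3 and an oxazolyl ring is on C5, and C3 and C5 share a double bond. The ring that holds them has six members, four carbons and two nitrogens. Each substituted carbon has a methylene neighbour: C1 is next to C5 and C8 is next to C3. These methylene carbons in turn hold N6 and N9, which are joined by a double bond. So neither group stands directly on a carbon that loses a nitrogen; each stands one atom away.

Here is the step on the board: `FC(F)(F)[C:3]1=[C:5](c2ncco2)[CH2:1][N:6]=[N:9][CH2:8]1>>FC(F)(F)[C:3]([C:5](c1ncco1)=[CH2:1])=[CH2:8].[N:6]#[N:9]`. As drawn, from left to right, this step is a retro-Diels-Alder loss of dinitrogen from a 3,6-dihydropyridazine to a diene. On the right we have dinitrogen and an open-chain diene that keeps both groups.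

Which bonds have to change? C1-N6 and C8-N9 break. C1-C5 and C3-C8 rise to double bonds. C5-C3 drops to a single bond, and N9-N6 rises to a triple bond.

What should we expect from these structures alone? The forecaster expected a single transition state and a path in one stage, with no intermediate. It reasoned that the strong pull of losing dinitrogen and the conjugation in the forming diene would lower the barrier. The forecaster expected an early transition state because the reaction should be strongly exothermic. The sequence of the two breaking bonds would come from the substituents. The forecaster reasoned that the oxazolyl ring on C5 would stabilise the new C1-C5 double bond by conjugation, so C1-N6 should loosen first. The forecaster thought the trifluoromethyl group on C3 would pull density out of the C5-C3 double bond, and that this would make C8-N9 lag slightly.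

Now we turn to the calculation, and we fix the terms of the discussion. The level is B3LYP-D3(BJ)/def2-SVP in the gas phase and the energies are given in electronic energy, unless something else is named; a barrier is counted from the minimum at the reactant end of the path. The bond orders are of Wiberg's kind, in the IAO basis.

We walk the path from the reactant end, and we keep our eyes on the two carbon-nitrogen bonds that must go. Where does the transition state lie? The transition state comes at 30% of the stretch of the path in which the bonds change. At that saddle point we read the two breaking bonds. 30% into the stretch of the path in which the bonds change, the electronic energy at B3LYP-D3(BJ)/def2-SVP in the gas phase stands at 10.8 kcal/mol above the minimum at the reactant end of the path; C1-N6 is 1.76 Å long (bond order 0.62), C8-N9 is 1.93 Å long (0.51).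

How high is the climb, then? The calculation puts it at a 10.8 kcal/mol barrier in electronic energy above the minimum at the reactant end of the path at B3LYP-D3(BJ)/def2-SVP in the gas phase. Beside it stands a 13.2 kcal/mol barrier in electronic energy above the minimum at the reactant end of the path at ωB97M-V/def2-TZVP//B3LYP-D3(BJ)/def2-SVP in the gas phase. The blind forecast of 27.0 kcal/mol for the barrier in electronic energy above the minimum at the reactant end of the path at B3LYP-D3(BJ)/def2-SVP in the gas phase came out 16.2 kcal/mol too high. On the position of the saddle point along the path, the blind forecast that the transition state would be early does not hold: judged by how far the bond changes have come, the transition state is central.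

And the sequence of the two breaking bonds? The forecast that C1-N6 would change before C8-N9 along the path has the numbers leaning against it: they put C8-N9 ahead, though not by enough on every measure for a firm call. What of the overall shape of the profile? The forecast that the path would run in one stage holds: the path has a single stage.

Now we step past the saddle point and ask how the same two bonds stand at the middle of the stretch. 50% into the stretch of the path in which the bonds change, the electronic energy at B3LYP-D3(BJ)/def2-SVP in the gas phase stands at 5.2 kcal/mol above the minimum at the reactant end of the path; C1-N6 is 1.97 Å long (bond order 0.33), C8-N9 is 2.12 Å long (0.26). We stay with this pair for one more look, close to the end of the stretch. 97% into that stretch the energy stands at -16.9 kcal/mol; C1-N6 is 2.48 Å long (bond order 0.06), C8-N9 is 2.53 Å long (0.05). The point at 97% of that stretch is not the path's end: its energy stands 13.0 kcal/mol above the minimum at the product end of the path. The whole step carries a reaction energy of -29.9 kcal/mol in electronic energy between the minima at the two ends of the path at B3LYP-D3(BJ)/def2-SVP in the gas phase. On the same geometries the more reliable ωB97M-V/def2-TZVP gives this step a reaction energy of -36.3 kcal/mol.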